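How high is the barrier for this step, and how long are the two new bonds at its transition state: `CC(C)S(=O)(=O)n1c(N)nc2ccc(/C(=C/[C:1]#[CH:2])c3ccc([S@@+](C)[O-])cc3)cc21.c1c(ccc(c1)F)C[N:9]=[N+:5]=[N-:8]>>CC(C)S(=O)(=O)n1c(N)nc2ccc(/C(=C/[c:1]3[cH:2][n:9](Cc4ccc(F)cc4)[n:5][n:8]3)c3ccc([S@@+](C)[O-])cc3)cc21`?

The forecaster thought that the main cost would be distorting both partners. The forecaster had the drawings, the changing bonds, the method and the questions, and no number. It reasoned that the azide would have to bend away from linearity. The alkyne would have to bend at both carbons as well. The forecaster judged that the exothermic ring formation would still leave this distortion to be paid. It argued that conjugation with an alkene bearing electron-poor aryl groups should lower the barrier slightly by narrowing the orbital gaps. It assumed that dispersion contact between the fluorobenzyl group and the large substrate should stabilise the transition state in the gas phase.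

The forecaster then turned to the two new bonds. It expected C2-N9 to be the shorter one at the saddle point because N9 would carry nucleophilic density and C2 would be open to attack. It reasoned that C1-N8 should be the longer one because C1 would be more hindered and would keep part of its conjugation with the vinyl group.

Now let us go through the calculation patiently, beginning with what the drawing itself tells us.

The drawing shows a cycloaddition of an azide to a terminal alkyne that gives the 1,4-triazole.

In the substrate, C1 and C2 are the two alkyne carbons. C2 is the terminal one and bears hydrogen, and C1 is bonded to an alkene carbon. The far alkene carbon carries two ring systems, a benzimidazole with an isopropylsulfonyl group on nitrogen and a benzene ring with a sulfinyl group. In the fluorobenzyl azide, N9 is the nitrogen bonded to the benzylic carbon, N8 is the terminal nitrogen, and N5 stands between them. In the product, C2 is bonded to N9 and C1 is bonded to N8.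

The origin of both energies and geometries is a neural network potential, OrbMol v2. The potential approximates ωB97M-V with def2-TZVPD. Geometries and energies both carry a correction from a small network taught on related steps at the potential's target DFT level.

Barriers count from the separated molecules, as gas-phase electronic energy.

For the step as a whole there is a -78.9 kcal/mol reaction energy, between the isolated, relaxed molecules of the two sides.

Your first question concerns the climb, and the computation returns a 16.0 kcal/mol barrier. A single initial conformer stands behind the barrier.

The blind forecast of 17.0 kcal/mol for the barrier was 1.0 kcal/mol too high.

Your second question concerns the geometry of the saddle point.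

Wiberg bond orders and charges were taken from GFN2-xTB.

Take the bonds present in the reactants. The alkyne unit shows a bond order of 2.52 for C2-C1 at the saddle. The azide chain has a bond order of 1.47 for N9-N5, beside a bond order of 2.10 for N5-N8.

Now take the bond at the terminal carbon. The optimised saddle point shows a bond order of 0.27 for C2-N9, with a C2-N9 separation of 2.08 Å at the saddle.

The forecast of 2.03 Å for C2-N9 proved 0.05 Å too short.

For comparison, the same pair of atoms gives a C2-N9 distance of 1.34 Å at the path's product end.

The other new bond shows a C1-N8 distance of 1.37 Å at the product end. The saddle point has a bond order of 0.22 for C1-N8 in the transition structure for this pair.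

C1-N8 at the transition state, 2.23 Å, is longer than C2-N9, 2.08 Å.

The blind guess of 2.24 Å for C1-N8 at the saddle came out 0.01 Å too long.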